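The bonds at stake can be read straight from the reaction as drawn, `C[C:3]#[N+:4][C-:5](c1c(F)c(F)c(F)c(F)c1F)/[CH:7]=[C:2](/C)[CH3:9]>>C/[CH:3]=[N:4]/[C:5](c1c(F)c(F)c(F)c(F)c1F)=[CH:7]\[C:2](C)=[CH2:9]`: H9-C9 breaks and H9-C3 forms. As drawn, from left to right, this step is a [1,6] shift of hydrogen from a methyl group, cis to the dipole on the far carbon of the vinyl group, to the nitrile carbon of a C-vinyl nitrile ylide, giving a 2-azatriene. C9 is a methyl carbon on C2, which also bears a second methyl group. C3 carries a methyl group of its own and is bonded to N4. C5, also bonded to N4, holds a pentafluorophenyl ring and C7. Counting from C9 through C2, C7, C5 and N4 to C3 gives a chain of six atoms, and H9 passes from one end of it to the other.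

The drawing asks for more than the transfer of one hydrogen. C9-C2 rises to a double bond, C7-C5 rises to a double bond, C2-C7 drops to a single bond, and C3-N4 drops from a triple to a double bond. The reactant is drawn with a formal positive charge on N4 and a formal negative charge on C5, and the product is drawn with no formal charges.

What, then, is the barrier of this saddle point? How high does it stand? How does the number respond when the functional used for the energy is exchanged and the structures are left as they are? What happens to it in a continuum solvent? And where does the path end, relative to its start?

A convention comes before any number: energies are given in electronic energy at ωB97M-V/def2-TZVP//B3LYP-D3(BJ)/def2-SVP in the gas phase and a barrier is counted from the reactant at its lowest located minimum, unless something else is named. For the passage of H9 from C9 to C3, the calculation finds a 15.2 kcal/mol barrier at ωB97M-V/def2-TZVP//B3LYP-D3(BJ)/def2-SVP in the gas phase, in electronic energy, above the reactant at its lowest located minimum.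

Now the structures stay fixed and only the method for the energy is exchanged. With the saddle point and the minima on both sides kept as optimised at B3LYP-D3(BJ)/def2-SVP, the barrier in electronic energy above the reactant at its lowest located minimum in the gas phase comes to 12.2 kcal/mol at B3LYP-D3(BJ)/def2-SVP, 16.0 kcal/mol at M06-2X/def2-TZVP, 10.9 kcal/mol at PBE0-D3(BJ)/def2-TZVP, 13.8 kcal/mol at ωB97X-D/6-311+G(d,p) and 15.2 kcal/mol at ωB97M-V/def2-TZVP. Each of these values can be set against the level that produced the geometries. In electronic energy in the gas phase, the change from B3LYP-D3(BJ)/def2-SVP to M06-2X/def2-TZVP//B3LYP-D3(BJ)/def2-SVP raises the barrier, counted from the reactant at its lowest located minimum, by 3.8 kcal/mol. A second comparison takes another functional. In electronic energy in the gas phase, the change from B3LYP-D3(BJ)/def2-SVP to PBE0-D3(BJ)/def2-TZVP//B3LYP-D3(BJ)/def2-SVP lowers the barrier, counted from the reactant at its lowest located minimum, by 1.3 kcal/mol. A third comparison stays with the same structures. In electronic energy in the gas phase, the change from B3LYP-D3(BJ)/def2-SVP to ωB97X-D/6-311+G(d,p)//B3LYP-D3(BJ)/def2-SVP raises the barrier, counted from the reactant at its lowest located minimum, by 1.6 kcal/mol.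

The medium is the last thing varied here. Under the first of two continuum treatments of one solvent, the barrier, counted from the reactant at its lowest located minimum, moves by 0.2 kcal/mol on the way from the gas phase into a conductor-like polarizable continuum model of acetonitrile, at B3LYP-D3(BJ)/def2-SVP, in electronic energy: the two values count as about the same. Under the second treatment of that solvent, the barrier, counted from the reactant at its lowest located minimum, moves by 0.6 kcal/mol on the way from the gas phase into the SMD (solvation model based on density) continuum model of acetonitrile, at B3LYP-D3(BJ)/def2-SVP, in electronic energy: the two values count as about the same. A further solvent passes through both treatments, and in the first of them the barrier, counted from the reactant at its lowest located minimum, moves by 0.1 kcal/mol on the way from the gas phase into a conductor-like polarizable continuum model of toluene, at B3LYP-D3(BJ)/def2-SVP, in electronic energy: the two values count as about the same. In the second, the barrier, counted from the reactant at its lowest located minimum, moves by 0.6 kcal/mol on the way from the gas phase into the SMD (solvation model based on density) continuum model of toluene, at B3LYP-D3(BJ)/def2-SVP, in electronic energy: the two values count as about the same.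

Where does the step lead? The step has a -14.4 kcal/mol reaction energy at B3LYP-D3(BJ)/def2-SVP in the gas phase, in electronic energy, between the minima at the two ends of the path. It has a -21.8 kcal/mol reaction energy at ωB97M-V/def2-TZVP//B3LYP-D3(BJ)/def2-SVP in the gas phase, in electronic energy, between the minima at the two ends of the path.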